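The bonds to make and break stand in the drawing itself, `c1cc[c:2]([N+:3]#[C-:7])c(-c2ncco2)c1>>c1cc[c:2]([C:7]#[N:3])c(-c2ncco2)c1`: C2-C7 forms and C2-N3 breaks. That is the whole list of changes, and it is short enough to follow by eye. On the left, a benzene ring carries two groups on neighbouring carbons. One is an isocyano group, bound to the ring through its nitrogen, N3, with its carbon, C7, at the open end. The other is a five-membered oxazole ring, bound through the carbon between its oxygen and its nitrogen. On the right, the ring carbon C2 holds a cyano group, now bound through C7, with N3 at the open end. The same two atoms are joined by a triple bond on both sides, so the group has simply changed ends at C2. The formal charges complete the bookkeeping: N3 carries a plus and C7 a minus on the left, and neither carries one on the right. No atom comes in and no atom leaves, so reactant and product are isomers and this step needs no partner molecule. For a chemist holding the isocyanide, the oxazole ring is a spectator in this list: none of its bonds is made or broken, and the bond that ties it to the benzene ring stays as drawn. C2 is the ring atom that changes partner, going from a bond to nitrogen to a bond to carbon. The practical question is the price of that exchange: how high is the saddle point between these two structures?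

No structure was relaxed in a solvent: each number there rests on single points at the gas-phase geometries and is set against the gas phase; energies are electronic, at B3LYP-D3(BJ)/def2-SVP, the barrier counted from the minimum at the reactant end of the path; 0.5 kcal/mol or less counts as about the same. For this exchange at C2, the calculation finds a barrier of 42.2 kcal/mol in the gas phase. In the conductor-like model acetonitrile raises the barrier by 0.2 kcal/mol and toluene raises it by 0.2 kcal/mol: both count as about the same as in the gas phase. In SMD acetonitrile lowers the barrier by 0.4 kcal/mol and toluene lowers it by 0.1 kcal/mol: both count as about the same as in the gas phase. The two continuum models part most for acetonitrile: SMD gives a barrier 0.6 kcal/mol lower than the conductor-like model. By charge is meant the IAO charge. As drawn, C2 is the benzene ring carbon that carries the isocyano group, N3 is that group's nitrogen and C7 is its terminal carbon; C2-C7 forms and C2-N3 breaks. Signs aside, the labelled atoms bear about as much charge at the transition state as at the reactant end of the path. In every 100 steps computed alike whose labelled atoms bear about as much charge, signs aside, at the transition state, acetonitrile in the conductor-like model lowers the barrier in 51, raises it in 16 and leaves it about the same in 33: this step belongs to the 33 with about the same barrier; in SMD acetonitrile leaves this step's barrier about the same.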